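Notes to self on one step, forecast first. The forecaster could see the two structures, the list of bonds that change, the level, the medium and what was being asked. It could see no number of the calculation: no energy, no length, no bond order.

Partner A is `[H]/N=[C:1](/C)[NH2:5]`, which bears C1 and N5, and partner B is `N/[CH:9]=[CH:8]\N`, which bears C8 and C9. Reading the drawings: C1 carries a methyl group, the imine nitrogen and the amino nitrogen N5. C8 and C9 are joined by a double bond, and each of them bears an amino group. In the product C1 is bonded to C9, N5 sits on C8 beside that carbon's own amino group, and C9 keeps its amino group. So C1-C9 forms, N5-C8 forms, C1-N5 breaks, and C8-C9 drops to a single bond. The reacting atoms C1, N5, C8 and C9 make up a ring of four atoms at the transition state.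

The forecaster reasoned that all three bonding changes had to take place in one cyclic transition state. It argued that a sigma bond passing across a pi bond through four atoms would be disfavoured by orbital symmetry. The forecaster thought that the new bonds could not all overlap well at once. The forecaster judged that the substituents would help only modestly. It reasoned that the carbon-nitrogen bond at C1 would be stiff and costly to break. The forecaster reasoned that the step would trade a carbon-nitrogen single bond and a pi bond for a carbon-carbon and a carbon-nitrogen single bond, and it concluded that this moderate release of energy would pull the transition state toward the middle. It guessed a figure for the barrier and a central transition state. It expected C1-C9 to be still long at the saddle point and C1-N5 to be stretched.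

Now the calculation. The saddle point has a single imaginary frequency of 396i cm-1. Of the stretching of the three forming and breaking bonds in the imaginary mode, N5-C8 makes up 84%.

Height of the climb next. Unless something else is named, an energy here is an electronic energy at ωB97M-V/def2-TZVP on geometries from B3LYP-D3(BJ)/def2-SVP in the gas phase, and a barrier is counted from the separated molecules. Split by partner, the 44.0 kcal/mol of electronic energy to distort partner A, the 26.8 kcal/mol of electronic energy to distort partner B and the electronic interaction energy of -27.3 kcal/mol between them add up to the barrier of 43.5 kcal/mol in electronic energy above the separated molecules at B3LYP-D3(BJ)/def2-SVP in the gas phase. The barrier for these notes is a barrier of 47.1 kcal/mol in electronic energy above the separated molecules at ωB97M-V/def2-TZVP//B3LYP-D3(BJ)/def2-SVP in the gas phase. The blind forecast of 58.0 kcal/mol for the barrier in electronic energy above the separated molecules at ωB97M-V/def2-TZVP//B3LYP-D3(BJ)/def2-SVP in the gas phase came out 10.9 kcal/mol too high.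

Then the frontier orbitals, which the drawings cannot give. The gap from the HOMO of partner A to the LUMO of partner B at B3LYP-D3(BJ)/def2-SVP, 7.6 eV, is larger than the gap from the HOMO of partner B to the LUMO of partner A at B3LYP-D3(BJ)/def2-SVP, 5.6 eV. A note on terms: by bond order is meant the Wiberg bond order in the IAO basis, by charge the IAO charge, at B3LYP-D3(BJ)/def2-SVP. Charge across the two molecules comes next. Partner B has given up 0.30 e of charge at the transition state, and partner A has taken up 0.30 e of charge at the transition state. The atom that receives N5 starts with a charge of -0.12 e on C8 at the reactant end of the path and stands with a charge of 0.11 e on C8 at the transition state.

Now the ring, bond by bond. Inside partner A the path opens with C1-N5 measuring 1.37 Å at the reactant end of the path. Next comes C1-N5 measuring 1.57 Å at the transition state. The forecast of 1.95 Å for C1-N5 came out 0.38 Å too long.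

Between the two molecules the calculation has C1-C9 measuring 1.68 Å. The forecast of 2.15 Å for C1-C9 came out 0.47 Å too long. That contact ends with C1-C9 measuring 1.53 Å at the product end of the path. The other new contact shows N5-C8 measuring 1.99 Å at the transition state, then N5-C8 measuring 1.45 Å at the product end of the path.

How far along is each bond at the saddle point? C1-C9 stands at 78% of its change in bond order at the transition state. N5-C8 stands at 42% of its change in bond order, and C1-N5 stands at 33% of its change in bond order. For the link between the two carbons of partner B, the optimised structure has C8-C9 with a bond order of 1.01. On average the three forming and breaking bonds stand at 51% of their change in bond order. As for the look of the saddle point, the blind forecast that the transition state would be central holds: the saddle point is central.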